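Look at the two reactants on the board, `Clc1ccccc1/[CH:1]=[CH:2]\[CH2:8][O:3][CH:9]=[CH2:7]` and `N#CC/[CH:1]=[CH:2]\[CH2:8][O:3][CH:9]=[CH2:7]`, and start with what you can read off the drawings. In both, a vinyl group sits on O3, with C9 bonded to O3 and C7 at the far end. O3 is joined to the methylene carbon C8, C8 is joined to C2, and C2 is double-bonded to C1. What sits on C1? In one member it is a 2-chlorophenyl group, in the other a cyanomethyl group, and in each it stands cis to C8 across the double bond.

Which bonds must change? C7-C1 forms and O3-C8 breaks. C9-O3 rises to a double bond and C8-C2 rises to a double bond, while C7-C9 drops to a single bond and C2-C1 drops to a single bond. At the transition state the reacting atoms form a ring of six atoms, in a chair. The varied group stands right on C1, an atom that gains a bond.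

What should that do to the barrier? The forecaster reasoned that C1 would turn from a planar alkene carbon into a tetrahedral one. An aryl group conjugated with the double bond should then give up part of that conjugation, while the cyanomethyl group would have none to give up. The forecaster also expected a group on C1 cis to C8 to pay a penalty in the chair that would grow with its size, and it judged that the 2-chlorophenyl group would pay the larger one. It reasoned that the ring could help the transition state by delocalising partial radical character at C1, but it judged this help to be smaller than those two costs. The forecaster concluded that the cyanomethyl member should have the lower barrier, and it guessed the size of the gap.

The level is ωB97M-V/def2-TZVP//B3LYP-D3(BJ)/def2-SVP in the gas phase and the energies are given in electronic energy, unless something else is named; a barrier is counted from the reactant at its lowest located minimum. The blind forecast that the cyanomethyl member would have the lower barrier holds: the barrier in electronic energy above the reactant at its lowest located minimum at ωB97M-V/def2-TZVP//B3LYP-D3(BJ)/def2-SVP in the gas phase for the 2-chlorophenyl member, 36.6 kcal/mol, is higher than that for the cyanomethyl member, 33.3 kcal/mol. As for the size of the gap, the blind forecast of 2.0 kcal/mol for the gap by which the cyanomethyl member would lie below the other, both barriers taken in electronic energy above the reactant at its lowest located minimum at ωB97M-V/def2-TZVP//B3LYP-D3(BJ)/def2-SVP in the gas phase, came out 1.3 kcal/mol too small, which counts as a hit. What does the swap at C1 do, from one member to the other? The barrier in electronic energy above the reactant at its lowest located minimum at ωB97M-V/def2-TZVP//B3LYP-D3(BJ)/def2-SVP in the gas phase of the 2-chlorophenyl member lies 3.3 kcal/mol above that of the cyanomethyl member.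

Now go to the transition states. The bond orders are of Wiberg's kind, in the IAO basis, at B3LYP-D3(BJ)/def2-SVP. Begin at C1, with the new bond C7-C1. C7-C1 at the transition state of the cyanomethyl member, 2.36 Å, is shorter than that bond at the transition state of the 2-chlorophenyl member, 2.42 Å. And its progress? The share of its change in bond order that C7-C1 has made at the transition state of the cyanomethyl member, 31%, and that at the transition state of the 2-chlorophenyl member, 29%, are about the same.

Then take the bond at the other end of the ring, O3-C8. O3-C8 at the transition state of the 2-chlorophenyl member, 1.98 Å, is longer than that bond at the transition state of the cyanomethyl member, 1.91 Å. How far has it gone? The share of its change in bond order that O3-C8 has made at the transition state of the cyanomethyl member, 54%, is smaller than that at the transition state of the 2-chlorophenyl member, 60%.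

Now set the two bonds of one member side by side. O3-C8 is further along than C7-C1 at the transition state of the 2-chlorophenyl member, and at the transition state of the cyanomethyl member, O3-C8 is further along than C7-C1. Where does each saddle point sit on the path? The transition state is central in both members. And where does the step end? The reaction energy in electronic energy between the separate, relaxed molecules of the two sides at ωB97M-V/def2-TZVP//B3LYP-D3(BJ)/def2-SVP in the gas phase for the 2-chlorophenyl member, -15.6 kcal/mol, is higher than that for the cyanomethyl member, -19.7 kcal/mol.

Does the O3-C8 distance at the transition state go along with the barrier in this pair?

In this pair the lower barrier in electronic energy above the reactant at its lowest located minimum at ωB97M-V/def2-TZVP//B3LYP-D3(BJ)/def2-SVP in the gas phase goes with the shorter O3-C8 distance at the transition state.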